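How high is the barrier of the step below, and how does the number change with its starting point and its level of theory?

In `Clc1ccc([C:6]#[N+:5][S-:4])cc1.OC[C:3]#[CH:7]>>OC[c:3]1[s:4][n:5][c:6](-c2ccc(Cl)cc2)[cH:7]1`, C6 carries a para-chlorophenyl group and is triple-bonded to N5, which is bonded to S4, with a formal positive charge on N5 and a formal negative charge on S4. In the other partner, C3 bears a hydroxymethyl group and is triple-bonded to C7, which bears one hydrogen. The bonds that must form are C6-C7 and S4-C3. The product holds a five-membered ring.

The step drawn here, read from left to right, is a 1,3-dipolar cycloaddition of a nitrile sulfide to an alkyne.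

The forecaster reasoned that nitrile sulfides are short-lived, high-energy species. One would expect the hydroxymethyl group to do little to the frontier orbitals of the alkyne. The forecaster argued that the inherent reactivity of the dipole should keep the barrier low. The forecaster thought that bending the linear dipole and the alkyne would be the main cost. It reasoned that a charge-separated dipole and a triple bond should give up much energy on becoming two sigma bonds and an aromatic ring.

For the answer, unless something else is named, an energy here is an electronic energy at ωB97M-V/def2-TZVP on geometries from B3LYP-D3(BJ)/def2-SVP in the gas phase, and a barrier is counted from the separated molecules. This step has a 9.3 kcal/mol barrier in electronic energy above the separated molecules at ωB97M-V/def2-TZVP//B3LYP-D3(BJ)/def2-SVP in the gas phase. The blind forecast of 11.0 kcal/mol for the barrier in electronic energy above the separated molecules at ωB97M-V/def2-TZVP//B3LYP-D3(BJ)/def2-SVP in the gas phase was 1.7 kcal/mol too high, which counts as a hit.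

The same saddle point has a second number. The calculation finds a 16.0 kcal/mol barrier in electronic energy above the complex of the two partners at ωB97M-V/def2-TZVP//B3LYP-D3(BJ)/def2-SVP in the gas phase. Counted from the complex of the two partners the barrier in electronic energy at B3LYP-D3(BJ)/def2-SVP in the gas phase is 9.8 kcal/mol higher than counted from the separated molecules. Keep basis-set superposition in mind: with a double-zeta basis, partners that sit close use each other's basis functions, so the complex and the saddle point both come out a few kcal/mol too low relative to the separated molecules.

The next question is the level of theory, with the structures left untouched. Keeping the structures of the saddle point and of the minima on both sides as B3LYP-D3(BJ)/def2-SVP gave them, the barrier in electronic energy above the separated molecules in the gas phase is 5.2 kcal/mol at B3LYP-D3(BJ)/def2-SVP, 7.5 kcal/mol at B3LYP-D3(BJ)/def2-TZVP, 10.8 kcal/mol at M06-2X/def2-TZVP, 10.9 kcal/mol at ωB97X-D/6-311+G(d,p) and 9.3 kcal/mol at ωB97M-V/def2-TZVP. First, in electronic energy in the gas phase, the change from B3LYP-D3(BJ)/def2-SVP to B3LYP-D3(BJ)/def2-TZVP//B3LYP-D3(BJ)/def2-SVP raises the barrier, counted from the separated molecules, by 2.3 kcal/mol. Next, in electronic energy in the gas phase, the change from B3LYP-D3(BJ)/def2-SVP to M06-2X/def2-TZVP//B3LYP-D3(BJ)/def2-SVP raises the barrier, counted from the separated molecules, by 5.6 kcal/mol. Finally, in electronic energy in the gas phase, the change from B3LYP-D3(BJ)/def2-SVP to ωB97X-D/6-311+G(d,p)//B3LYP-D3(BJ)/def2-SVP raises the barrier, counted from the separated molecules, by 5.7 kcal/mol.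

The path leads to the product. The step ends on a reaction energy in electronic energy between the minima at the two ends of the path at ωB97M-V/def2-TZVP//B3LYP-D3(BJ)/def2-SVP in the gas phase that comes to -81.2 kcal/mol. The same path shows a reaction energy in electronic energy between the minima at the two ends of the path at B3LYP-D3(BJ)/def2-SVP in the gas phase that comes to -72.6 kcal/mol. The calculation also gives a reaction energy in electronic energy between the separate, relaxed molecules of the two sides at ωB97M-V/def2-TZVP//B3LYP-D3(BJ)/def2-SVP in the gas phase that comes to -88.0 kcal/mol. On the overall energy change, the blind forecast of -68.0 kcal/mol for the reaction energy in electronic energy between the separate, relaxed molecules of the two sides at ωB97M-V/def2-TZVP//B3LYP-D3(BJ)/def2-SVP in the gas phase was 20.0 kcal/mol too high.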